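In the reaction as drawn, `COCC(C)(C)[CH:1]=[O+:6][BH3-:8]>>COCC(C)(C)[CH2:1][O:6][BH2:8]`, the formyl carbon C1 carries one hydrogen and stands on a quaternary carbon, which bears two methyl groups and a methoxymethyl group. The carbonyl oxygen O6 is double-bonded to C1, carries a formal positive charge and has B8 as its second neighbour. B8 carries a formal negative charge and three hydrogens, among them H8, and O6 is its only other neighbour. The reactant is an aldehyde bound through its carbonyl oxygen to a borane unit, with the two formal charges on adjacent atoms. In the reaction, H8 passes from boron to carbon: the B8-H8 bond breaks, the H8-C1 bond forms, and C1-O6 drops to a single bond in the same step. The product is a neutral alkoxyborane, in which C1 is a methylene carbon bearing the former H8 and B8 bears two hydrogens. 44 reactions that we have computed ourselves make up a card (the numbers of one class's reactions, counted together) of this reaction's class: each is, as drawn, a hydride shift from boron to carbon in the Lewis adduct of a borane and a carbonyl compound; these reactions all start from the adduct of formaldehyde, an aldehyde whose formyl group stands on a saturated carbon, methyl glyoxylate, or a ketone, and borane or dimethylborane, and have their barrier counted from that adduct, not from the free reactants. Energies are electronic energies at ωB97M-V/def2-TZVP//B3LYP-D3(BJ)/def2-SVP in the gas phase; a barrier counts from the minimum at the reactant end of the path. On the card the middle eight tenths of the barriers run from 11.0 kcal/mol to 14.8 kcal/mol, around a median of 13.2 kcal/mol. As an estimate for a member left out, the median of the others has a mean absolute error of 1.1 kcal/mol; for 82% of the members it lies within two kcal/mol. Without this reaction in the count the card's median, its estimate, is 13.2 kcal/mol. The barrier that the calculation finds for this reaction is 13.2 kcal/mol. Against the card's middle eight tenths this barrier lies inside the span. Estimate and calculation agree to the tenth, where the card's mean error is 1.1 kcal/mol. At the saddle point, H8-C1: between 1.95 Å and 2.12 Å in eight of ten of the card's reactions, 2.06 Å by the card's estimate, 2.10 Å in the calculation; B8-H8: between 1.24 Å and 1.26 Å in eight of ten of the card's reactions, 1.24 Å by the card's estimate, 1.24 Å in the calculation.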